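`Clc1ccccc1[C@H:9]1[CH:6]=[CH:1][CH2:4]1`

The bonds to be made and broken are C9-C4, which breaks, and the three bonds that change their order, C9-C6, C1-C4 and C6-C1, all labelled in the reaction as drawn: `Clc1ccccc1[C@H:9]1[CH:6]=[CH:1][CH2:4]1>>Clc1ccccc1/[CH:9]=[CH:6]\[CH:1]=[CH2:4]`. As drawn, from left to right, this step is an electrocyclic ring opening of a cyclobutene. The reactant is a cyclobutene with one substituent. Its four-membered ring runs from C9 through C6, C1 and C4 and back to C9. C6 and C1 are the two alkene carbons of the ring, each bearing one hydrogen. C4 is a methylene carbon. C9 is the one stereocentre, drawn with a defined configuration; it bears one hydrogen and an ortho-chlorophenyl group, with the chlorine on the benzene ring carbon next to the one bonded to C9. The benzene ring and its chlorine stand outside the four reacting carbons. C9-C4 breaks, so the four-membered ring opens and the four carbons become an open chain. C9-C6 rises to a double bond, C1-C4 rises to a double bond, and C6-C1 drops to a single bond. The product is a conjugated diene whose one remaining ring is the benzene ring: C4 is now a terminal methylene end, and C9, no longer a stereocentre, is an alkene carbon bearing the aryl group and one hydrogen. The new C9-C6 double bond is drawn cis, with the chlorophenyl group and C1 on the same side. The geometries come from B3LYP-D3(BJ)/def2-SVP; the barriers, electronic energies in the gas phase, count from the reactant at its lowest located minimum. At B3LYP/def2-SVP this step's barrier is 36.2 kcal/mol, at B3LYP-D3(BJ)/def2-SVP 35.3 kcal/mol: a move by -0.9 kcal/mol. Over 208 steps of the class, computed alike, that change has a median of -0.7 kcal/mol; its middle eight tenths run from -1.0 kcal/mol to +0.1 kcal/mol: this step lies inside that span. In eight of ten or more of these steps the class's median, added to the barrier at B3LYP/def2-SVP, gave the barrier at B3LYP-D3(BJ)/def2-SVP to within 0.8 kcal/mol: on a next step of the class computed alike allow for that much. Tried on this step: 35.5 kcal/mol expected, 35.3 kcal/mol found at B3LYP-D3(BJ)/def2-SVP: off by 0.2 kcal/mol, inside the allowance.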